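Look first at what sits on and next to the reacting atoms, and read it off the reaction as drawn: `COC(=O)[C@@:8]12[C@H](Br)[C@@H](C)[C@@H:5]([CH:7]=[CH:3]1)[O:1][C:9]2=O>>COC(=O)[C:8]1=[CH:3][CH:7]=[CH:5][C@H](C)[C@H]1Br.O=[C:9]=[O:1]`. As drawn, from left to right, this step is a retro-Diels-Alder loss of carbon dioxide from the bicyclic adduct of a 2-pyrone and an alkene.

What do you find at C8? It carries a methyl ester group and no hydrogen, and the ring carbon next to it bears a bromine atom. C5 carries one hydrogen, and the ring carbon next to it bears a methyl group. And C9? It is the carbonyl carbon of the lactone bridge, bonded to C8 on one side and to O1 on the other, and O1 ties that bridge to C5. You are looking at one molecule on the left, in which three bridges of two atoms each span C8 and C5. One of these bridges is the alkene C3 and C7.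

What stands on the right? There are two molecules. One is carbon dioxide, built from C9, O1 and the carbonyl oxygen. The other is a cyclohexadiene, the ring of six carbons that remains of the bicycle, and C8 and C5 are the two ends of its diene.

Which bonds are gone? Two bonds break, C8-C9 and C5-O1. Does any pair of atoms become newly bonded? None does: what is new on the right are double bonds between atoms that were already joined. C8-C3 rises to a double bond, and C7-C5 rises to a double bond. C3-C7 drops to a single bond. O1-C9 rises to a double bond.

Both reaction energies are taken between the separate, relaxed molecules of the two sides, the reactant side's energy being taken off the product side's; the class is one in which one molecule becomes two; the level is B3LYP-D3(BJ)/def2-SVP in the gas phase, for geometries and harmonic frequencies too; 298.15 K, every species an ideal gas at 1 atm. This step's reaction energy is -15.4 kcal/mol in electronic energy and -29.6 kcal/mol in free energy: a correction of -14.2 kcal/mol. One molecule ends as two, so vibration has turned into free motion: the entropy term alone comes to -12.6 kcal/mol; the rest of the correction, -1.6 kcal/mol, is zero-point energy and thermal enthalpy. Leaving the class aside and counting all 8,144 computed steps in which one molecule becomes two, none larger than 24 non-hydrogen atoms, -15.1 kcal/mol is the median correction, and from -17.1 kcal/mol to -13.3 kcal/mol lie four in five; for a similar step of a class not counted here: take 15.1 kcal/mol off its electronic reaction energy; margin 2.0 kcal/mol. That margin comes from the steps counted, most of which lose a small molecule, and does not hold for every class: many steps that split a molecule take off about 18 kcal/mol. Counting this class alone, 384 steps give a median correction of -15.2 kcal/mol, four in five between -15.6 kcal/mol and -14.8 kcal/mol; this step lies over that range. The finer rule puts the reaction energy in free energy of a further step of the class at its electronic reaction energy less 15.2 kcal/mol, margin 0.4 kcal/mol (how far that range reaches from its median); such a margin covers the correction alone and says nothing of how accurate either reaction energy is. On this step the coarser rule gives -30.5 kcal/mol against -29.6 kcal/mol computed: 0.9 kcal/mol apart, inside the coarser rule's margin of 2.0 kcal/mol. The class's rule, worked likewise: -15.4 kcal/mol less 15.2 kcal/mol gives -30.6 kcal/mol, 1.0 kcal/mol from the computed -29.6 kcal/mol, outside the class's margin of 0.4 kcal/mol; on this step the rule by the count of molecules is the closer of the two.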